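Question: for `C[C@:7](O)([O:8]O)[C:6](C)(C)[OH:9]>>C[C:7](O)([OH:9])[C:6](C)(C)[O:8]O`, how would a reader who sees only the structures size up the transition state, and what does the calculation give?

The forecaster pictured a swap of two oxygen substituents between neighbouring carbons. The drawn structures show the following. In the reactant `C[C@:7](O)([O:8]O)[C:6](C)(C)[OH:9]`, C7 bears a methyl group, a hydroxyl group and the hydroperoxy group through O8, while C6 bears two methyl groups and the hydroxyl oxygen O9. In the product `C[C:7](O)([OH:9])[C:6](C)(C)[O:8]O`, O9 sits on C7 and O8 on C6. C7-O8 breaks and C6-O9 breaks; C7-O9 forms and C6-O8 forms. The four reacting atoms make a ring of four at the saddle point, and no hydrogen changes its partner.

The forecaster reasoned that such a ring of two saturated carbons and two oxygens has no special stabilisation. It reasoned that both old carbon-oxygen bonds would have to stretch a good deal before the new ones could form. The lone pairs on the oxygens were expected to help by bridging, and the substituents on both carbons were expected to steady the positive charge left as the oxygens pull away. The forecaster judged the hydroperoxy oxygen to be the abler leaving group, so it expected C7-O8 to be stretched somewhat beyond C6-O9. The forecaster thought the two sides to be isomers of almost equal stability. From that balance it expected a central transition state. With two strong bonds to break in a tight ring, the barrier was expected to be high.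

Now the calculated geometry. At the saddle point the four sides of the ring come out as 2.12 Å for C7-O8 and 1.99 Å for C6-O9 and 2.01 Å for C7-O9 and 2.12 Å for C6-O8 at the transition state. Between the two breaking bonds, C6-O9 at the transition state, 1.99 Å, is shorter than C7-O8, 2.12 Å. Between the two forming bonds, C7-O9 at the transition state, 2.01 Å, is shorter than C6-O8, 2.12 Å.

The lengths say how the ring looks; how much bonding remains in it is a separate question, and for that bond orders are Wiberg bond orders in the IAO basis and charges are IAO charges, at B3LYP-D3(BJ)/def2-SVP on the data set's geometries. For the breaking bonds the calculation gives C7-O8 with a bond order of 0.23 at the transition state and C6-O9 with a bond order of 0.36. For the forming bonds, the bond order of C7-O9 at the transition state, 0.31, and that of C6-O8, 0.27, are about the same. As shares of the change between reactant and product: C7-O8 has made 78% of its change in bond order at the transition state, and C6-O9 has made 64% of its change in bond order. On the forming side, C7-O9 has made 31% of its change in bond order, and C6-O8 has made 27% of its change in bond order. Comparing a breaking bond with a forming bond at the same carbon: at the transition state, C7-O9 is less advanced than C7-O8, and at the transition state, C6-O8 is less advanced than C6-O9. Over the whole ring, on average the four forming and breaking bonds stand at 50% of their change in bond order at the transition state. The charges on the carbons are 0.42 e on C7 and 0.26 e on C6. On the oxygens the calculation gives -0.69 e on O9 and -0.44 e on O8.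

What remains is the height of the saddle point. A word on convention comes before it: energies are given in electronic energy at B3LYP-D3/TZVP in the gas phase, unless something else is named, and a barrier is counted from the reactant as the data set optimised it on its own. The saddle point and the energies, at B3LYP-D3/TZVP, come from the RGD1 data set, which assigned the saddle point to this reaction with a trained classifier and reports no path followed from it at a DFT level; ours, on the data set's geometries, are the bond orders and charges, at B3LYP-D3(BJ)/def2-SVP. The data set lists this step in the opposite direction: the side told here as the reactant is the one that it lists as the product, and the barrier told here is counted from the data set's own energies of the saddle point and of that side. The calculation gives a barrier of 66.0 kcal/mol in electronic energy at B3LYP-D3/TZVP in the gas phase (above the reactant as the data set optimised it on its own). For the balance of the two sides it gives a reaction energy in electronic energy at B3LYP-D3/TZVP in the gas phase (between the molecules of the two sides, each as the data set optimised it on its own) that comes to -3.9 kcal/mol. The way back has a reverse barrier in electronic energy at B3LYP-D3/TZVP in the gas phase (above the product as the data set optimised it on its own) that comes to 69.9 kcal/mol.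

The verdicts, item by item. On the bond to the hydroperoxy oxygen: the blind forecast of 2.00 Å for C7-O8 at the transition state is 0.12 Å shorter than the calculated value and counts as a hit. On the bond to the hydroxyl oxygen: the forecast of 1.95 Å for C6-O9 is 0.04 Å shorter than the calculated value and counts as a hit. On the position of the transition state: the blind forecast that the transition state would be central holds: this is a central transition state. On the barrier: the blind forecast of 47.0 kcal/mol for the barrier in electronic energy at B3LYP-D3/TZVP in the gas phase (above the reactant as the data set optimised it on its own) lies 19.0 kcal/mol under the calculated value.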